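The forecaster's opening thought went to the lactone bridge of the reactant in this drawn step: `C[C:5]1=[C:8](Br)[C@H:3]2[O:6][C:9](=O)[C@:10]1(F)[CH:1]=[CH:4]2>>O=[C:9]=[O:6].C[c:5]1[c:10](F)[cH:1][cH:4][cH:3][c:8]1Br`. Read from the labels, the reactant holds a six-membered carbon ring made of C5, C8, C3, C4, C1 and C10, with double bonds between C5 and C8 and between C1 and C4. C5 bears the methyl group, C8 the bromine and C10 the fluorine, while C3 carries a hydrogen. The two bridgehead carbons, C3 and C10, are spanned by a two-atom bridge: O6 is joined to C3, C9 is joined to C10, and O6 and C9 are joined to each other, with C9 also bearing the carbonyl oxygen. On the right of the arrow stand carbon dioxide, made of C9, O6 and that carbonyl oxygen, and a benzene ring with the same three substituents on the same six carbons. As drawn, from left to right, this step is a retro-Diels-Alder loss of carbon dioxide from the bicyclic adduct of a 2-pyrone and an alkyne. The drawing fixes the two bonds that break, C10-C9 and C3-O6; both belong to the bridge, and with them gone the bridge leaves the ring as one molecule.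

From these structures alone, the forecaster reasoned that the step should have an enormous driving force. It reasoned that a benzene ring and a very stable small molecule would both arise from the bicycle. The forecaster concluded that the transition state should therefore come early on the path. At that point both breaking bonds should be stretched, and each should still keep part of its bonding. The forecaster judged the carbon-oxygen bond to be the weaker and the more polarisable of the two. The fluorine on C10 was thought to stiffen the carbon-carbon bond somewhat. From this the forecaster expected C3-O6 to be the longer of the two at the transition state, with a definite guessed length for each bond. For the height of the barrier, the forecaster reasoned that a loss of carbon dioxide yielding a benzene ring should be facile. The methyl, bromine and fluorine groups were thought to be peripheral, and the forecaster assumed that they would change the barrier only a little. The forecaster guessed a single figure for that barrier, and it judged the transition state early.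

The calculation locates a transition state with a single imaginary frequency of 606i cm-1; in addition, the path has a single stage. Along the carbon-carbon side of the bridge, the optimised structures show C10-C9 measuring 1.56 Å at the reactant end of the path and then C10-C9 measuring 1.77 Å at the transition state. The forecast of 2.05 Å for C10-C9 was 0.28 Å too long. The carbon-oxygen side of the bridge runs from C3-O6 measuring 1.47 Å at the reactant end of the path to C3-O6 measuring 1.91 Å at the transition state. The forecast of 2.20 Å for C3-O6 was 0.29 Å too long. Both stretches appear in one motion: C10-C9 makes up 47% of the stretching of the two breaking bonds in the imaginary mode, and C3-O6 makes up 53% of the stretching of the two breaking bonds in the imaginary mode.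

The electronic structure comes next, and here the bond orders are of Wiberg's kind, in the IAO basis and the charges are IAO charges, at B3LYP-D3(BJ)/def2-SVP. The bridge carries a bond order of 0.61 for C10-C9 at the transition state, a bond order of 0.46 for C3-O6 and a bond order of 1.40 for O6-C9. In the reactant the ring bonds C10-C1, C10-C5, C4-C3 and C3-C8 are drawn single, and C1-C4 and C5-C8 are drawn double. The ring has a bond order of 1.09 for C10-C1 at the transition state, a bond order of 1.04 for C10-C5 and a bond order of 1.16 for C4-C3. Beside these stand a bond order of 1.16 for C3-C8, a bond order of 1.71 for C1-C4 and a bond order of 1.62 for C5-C8. On the progress of the bridge bonds, C10-C9 stands at 30% of its change in bond order, and C3-O6 stands at 48% of its change in bond order. At the transition state, C10-C9 is less advanced than C3-O6, and the calculation assigns a synchronicity of 0.76 at the transition state. The two breaking bonds have made 39% of their change in bond order on average at the transition state. The blind forecast that the transition state would be early holds: the transition state is early.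

The energies of the step remain. Unless something else is named, an energy here is a free energy (low modes after Grimme, 1 atm) at ωB97M-V/def2-TZVP on geometries from B3LYP-D3(BJ)/def2-SVP in the gas phase, and a barrier is counted from the reactant at its lowest located minimum. Across the whole step the calculation has a -59.7 kcal/mol reaction energy in free energy (low modes after Grimme, 1 atm) between the separate, relaxed molecules of the two sides at ωB97M-V/def2-TZVP//B3LYP-D3(BJ)/def2-SVP in the gas phase. The climb to the transition state comes out as a 17.0 kcal/mol barrier in free energy (low modes after Grimme, 1 atm) above the reactant at its lowest located minimum at ωB97M-V/def2-TZVP//B3LYP-D3(BJ)/def2-SVP in the gas phase. The blind forecast of 24.0 kcal/mol for the barrier in free energy (low modes after Grimme, 1 atm) above the reactant at its lowest located minimum at ωB97M-V/def2-TZVP//B3LYP-D3(BJ)/def2-SVP in the gas phase was 7.0 kcal/mol too high.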